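Which bonds have to be made and broken in `C[C:8]1=[CH:3][C:5](=O)[C@:4]1(C)c1ccco1>>C/[C:8]([CH:3]=[C:5]=O)=[C:4](\C)c1ccco1`? As drawn, from left to right, this step is an electrocyclic ring opening of a cyclobutenone to a vinylketene. You need only one break: C5-C4 is lost, and the ring opens there. What is the ring on the left? It has four atoms, C8, C3, C5 and C4, with a double bond between C8 and C3 and a carbonyl oxygen on C5. C4 is a stereocentre as drawn, and it carries a methyl group and a furan ring, joined through the carbon next to the furan oxygen. C8 carries a second methyl group, and C3 carries one hydrogen. What do you find on the right? An open chain, in which no two atoms are bonded that were apart on the left. C8-C4 rises to a double bond, and C3-C8 drops to a single bond. C5-C3 rises to a double bond, and C5, still bearing its oxygen, ends the chain as the ketene carbon. What has become of C4? It is no longer a stereocentre, and the C8-C4 double bond is drawn with the two methyl groups on the same side. The geometries come from B3LYP-D3(BJ)/def2-SVP and stay the same at both levels; electronic energies in the gas phase are used throughout; by reaction energy is meant the difference between the minima at the two ends of the path. For this step the calculation gives a reaction energy of -1.9 kcal/mol at B3LYP-D3(BJ)/def2-SVP and of 3.7 kcal/mol at ωB97M-V/def2-TZVP, a shift of +5.6 kcal/mol; the two levels give the reaction energy opposite signs. For this class (127 counted steps), the shift has a median of +3.3 kcal/mol, eight of ten from +1.9 kcal/mol to +5.0 kcal/mol; this step, one of those counted, lies over that span. Given a further step of the class, its reaction energy at B3LYP-D3(BJ)/def2-SVP plus 3.3 kcal/mol stands for the one at ωB97M-V/def2-TZVP, with a margin of 1.7 kcal/mol, that span's farthest reach from its median; such a margin covers the move from one level to the other and says nothing of the error left at the second. This step by the rule: -1.9 kcal/mol plus 3.3 kcal/mol comes to 1.4 kcal/mol; the value computed at ωB97M-V/def2-TZVP is 3.7 kcal/mol, 2.3 kcal/mol away, outside the margin.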